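Start with what is drawn. The diene `C/[CH:2]=[CH:4]/[CH:6]=[CH:8]/C` has a methyl group on each end, on C2 and on C8, while the two inner carbons, C4 and C6, carry only hydrogen. The aldehyde `c1coc(C[CH:5]=[O:7])c1` has its carbonyl carbon C5 joined to a methylene group, and that methylene group leads on to a furan ring. Of the atoms that must find a partner, C2 and C8 have their methyl groups, C5 has the furylmethyl group and the carbonyl oxygen O7 has no substituent.

The reaction as drawn is `C/[CH:2]=[CH:4]/[CH:6]=[CH:8]/C.c1coc(C[CH:5]=[O:7])c1>>C[C@H:2]1[CH:4]=[CH:6][C@@H:8](C)[O:7][C@H:5]1Cc1ccco1`. Each new bond joins one end of the diene to one end of the carbonyl group: C2-C5 forms and C8-O7 forms. C4-C6 rises to a double bond, C2-C4 and C6-C8 drop to single bonds, and C5-O7 drops to a single bond. The product is a ring of six atoms, one of them the oxygen. The furan ring is untouched in the drawing and stays outside the new ring, hanging from C5 through its methylene group.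

The fork lies at C5. Both paths make the same bonds and go by different names: the endo path ends in `C[C@@H:8]1[CH:6]=[CH:4][C@H:2](C)[C@H:5](Cc2ccco2)[O:7]1` and the exo path ends in `C[C@@H:8]1[CH:6]=[CH:4][C@H:2](C)[C@@H:5](Cc2ccco2)[O:7]1`. The two products have the same connections and differ in the configuration at C5.

From the structures alone, a forecaster would look to the furylmethyl group on C5. The forecaster pictured the furan ring on the endo path resting against the diene. It reasoned that a treatment aware of dispersion would reward that contact. The forecaster thought that the hydrogens on the inner side of the diene would get in the way only mildly. The forecaster reasoned that the exo path would bring the furylmethyl group alongside the methyl group on C2. That contact would put a penalty on the exo path, by the same reasoning. The forecaster expected that the endo path would have the lower barrier.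

Energies are given in electronic energy at ωB97M-V/def2-TZVP//B3LYP-D3(BJ)/def2-SVP in the gas phase and a barrier is counted from the separated molecules, unless something else is named. On the two barriers, the blind forecast that the endo path would have the lower barrier does not hold: the barrier in electronic energy above the separated molecules at ωB97M-V/def2-TZVP//B3LYP-D3(BJ)/def2-SVP in the gas phase on the endo path, 22.3 kcal/mol, and that on the exo path, 22.4 kcal/mol, are about the same. Set side by side, the barrier in electronic energy above the separated molecules at ωB97M-V/def2-TZVP//B3LYP-D3(BJ)/def2-SVP in the gas phase of the exo path and that of the endo path lie 0.1 kcal/mol apart, which counts as about the same. The endo path and the exo path lie too close to name a winner.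

What do the two saddle points look like? Charges are IAO charges and bond orders are Wiberg bond orders in the IAO basis, at B3LYP-D3(BJ)/def2-SVP. On the endo path the reacting atoms form a ring of six atoms, and the optimised structure has C2-C5 at 2.03 Å and C8-O7 at 2.03 Å at the endo transition state. The reacting atoms on the exo path also form a ring of six atoms, and there the structure has C2-C5 at 2.07 Å and C8-O7 at 2.02 Å at the exo transition state. Looking at the bond to the carbon that carries the furylmethyl group, C2-C5 at the endo transition state, 2.03 Å, is shorter than that bond at the exo transition state, 2.07 Å. As for where each saddle point falls between the starting molecules and the product, the transition state is central in both paths. For the remaining distance and the charges on the four atoms that take part in the new bonds, the two paths are about the same in the C8-O7 distance, the charge on C2, the charge on C8, the charge on C5 and the charge on O7, all at the transition state.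

The next thing to read is the energy of each ring product against the starting molecules. The reaction energy in electronic energy between the separate, relaxed molecules of the two sides at ωB97M-V/def2-TZVP//B3LYP-D3(BJ)/def2-SVP in the gas phase on the exo path, -28.0 kcal/mol, is higher than that on the endo path, -29.3 kcal/mol. The method that supplied the geometries offers a second look at the two barriers. The barrier in electronic energy above the separated molecules at B3LYP-D3(BJ)/def2-SVP in the gas phase on the endo path, 18.3 kcal/mol, is higher than that on the exo path, 17.1 kcal/mol.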